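`C[C:8](=O)[C:2](=[O:4])[C:3](N)=O`

Which bonds have to be made and broken among C2, C3, C8 and O4 in `C[C:8](=O)[C:2](=[O:4])[C:3](N)=O>>[O+:4]#[C-:2].C[C:8](=O)[C:3](N)=O`? The steps classed with this one are steps that start from one molecule, taken from two public data sets and computed anew; they share one pattern of bonds with it: a carbon-carbon bond forms, two carbon-carbon bonds break and a carbon-oxygen double bond becomes a triple bond. The class takes in which changing bonds share an atom and leaves out all else in a structure; in size the members go up to 10 non-hydrogen atoms.

What is the starting molecule? It is an open chain of four carbons with three carbonyl groups in a row. C2 is the middle ketone carbon, double-bonded to O4 and single-bonded to both C8 and C3. C8 is the carbonyl carbon of an acetyl group: it bears a methyl group and a doubly bonded oxygen. C3 is the carbon of a primary amide: it bears a doubly bonded oxygen and an amino group.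

Which bonds change? C2-C3 breaks and C2-C8 breaks, and in the same step C3-C8 forms. C2-O4 rises to a triple bond. At the saddle point, C2, C3 and C8 form a three-membered ring, and O4 lies outside it.

What comes out? Two molecules do. One is carbon monoxide, made of C2 and O4 alone, drawn with a formal negative charge on C2 and a formal positive charge on O4. The other is a chain of three carbons, whose new bond, C3-C8, joins the acetyl carbonyl carbon directly to the amide carbonyl carbon.

In this class one molecule passes through the saddle point; its barriers here are measured from the minimum at the reactant end of the path, at B3LYP-D3(BJ)/def2-SVP, gas phase, on that level's own geometries and harmonic frequencies. The energy that vibrations keep at absolute zero, the zero-point energy, differs between starting point and saddle point: that difference is added to the electronic barrier. This step's barrier: 47.1 kcal/mol in electronic energy, 45.1 kcal/mol with zero-point energy; the correction is -2.0 kcal/mol. 36 steps of the class are counted: their median correction is -3.2 kcal/mol, and four of five run from -4.1 kcal/mol to -2.7 kcal/mol; this step's correction lies over that range. With only the electronic barrier of a further step in hand: take off 3.2 kcal/mol, keep 0.9 kcal/mol as margin; at least four of five counted steps lay inside. The rule's answer for this step is 43.9 kcal/mol, the calculated barrier 45.1 kcal/mol; they part by 1.2 kcal/mol: outside the margin.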